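`COC[C:3]1=[C:5](C)[C@:10]2(C)[N:1]=[N:6][C@H:9]1[N:2]=[N:8]2`

Keep two bonds in view, C10-N8 and N2-C9, as you read the reaction: `COC[C:3]1=[C:5](C)[C@:10]2(C)[N:1]=[N:6][C@H:9]1[N:2]=[N:8]2>>COC[c:3]1[cH:9][n:6][n:1][c:10](C)[c:5]1C.[N:2]#[N:8]`. As drawn, from left to right, this step is a retro-Diels-Alder loss of dinitrogen from the bicyclic adduct of an azine and an alkyne.

What do you have on the left? One bicyclic molecule with two bridgeheads, C9 and C10, joined by three bridges of two atoms each: C5-C3, N6-N1 and N8-N2. Each of these bridges is drawn as a double bond. And on the right? Two molecules: dinitrogen, made of N2 and N8, and a pyridazine, whose ring is made of C3, C9, N6, N1, C10 and C5.

Which bonds are gone? C10-N8 breaks at one bridgehead, and N2-C9 breaks at the other. Which bonds are new? You will find no new pair of joined atoms on the right: every bond there already stands in the reactant, and what differs is its kind. N8-N2, double on the left, is the triple bond of dinitrogen on the right. As drawn on the right, the six bonds of the pyridazine ring are all of one kind: C10-N1, C10-C5, C9-N6 and C9-C3 gain double-bond character, and N6-N1 and C5-C3 are double no longer.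

What sits on these atoms? C10 bears a methyl group and C9 a hydrogen. C5 bears a methyl group and C3 a methoxymethyl group. C9 and C10 are drawn as stereocentres on the left, and the right side has none.

The class is one in which one molecule becomes two; the geometries, the harmonic frequencies and the energies all come from one level, B3LYP-D3(BJ)/def2-SVP in the gas phase; both reaction energies are taken between the separate, relaxed molecules of the two sides, the reactant side's energy being taken off the product side's. The correction of this step is -2.4 kcal/mol: its reaction energy is -58.0 kcal/mol in electronic energy and -60.4 kcal/mol with zero-point energy. The correction is a change in zero-point energy, the energy that every vibration keeps even at absolute zero: where one molecule splits, some of its vibrations turn into translation and rotation of the two parts, which takes from the product side's zero-point energy. Class aside, over 8,900 computed steps in which one molecule becomes two, none larger than 27 non-hydrogen atoms, -3.7 kcal/mol is the median correction, and from -5.0 kcal/mol to -2.4 kcal/mol lie four in five; for any such step of a class not counted here the rule by the count of molecules says: take 3.7 kcal/mol off its electronic reaction energy; margin 1.3 kcal/mol. Narrowed to this class (54 counted steps) the median correction is -2.4 kcal/mol and four in five fall between -2.5 kcal/mol and -2.2 kcal/mol; this step lies inside that range. On a further step of the class the estimate of the reaction energy with zero-point energy is its electronic reaction energy less 2.4 kcal/mol, with a margin of 0.2 kcal/mol (how far that range reaches from its median: at least four in five of the counted steps stay within that margin); neither margin says how accurate a reaction energy is at this level: each measures the spread of the correction. This step by the count of molecules: -61.7 kcal/mol, against -60.4 kcal/mol from the calculation, a gap of 1.3 kcal/mol, inside the count's margin of 1.3 kcal/mol. The class's rule on this step: -58.0 kcal/mol less 2.4 kcal/mol gives -60.4 kcal/mol, which is the computed value to the tenth; on this step the class's rule is the closer of the two.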